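Here is the problem as it is set. You are given the step `[H]/N=[CH:8]/[O:6][NH:7]C>>[H]/N=[CH:8]/[N@H+:7](C)[O-:6]`, and you are asked how high the barrier is and what the reaction energy comes to. Give both in the following convention. Bond orders (Wiberg, IAO basis) and IAO charges are ours, at B3LYP-D3(BJ)/def2-SVP on the geometries of the RGD1 data set. The saddle point and the energies are that set's own: electronic energies at B3LYP-D3/TZVP in the gas phase, each side as the set optimised it. The set assigned the saddle point to this reaction with a trained classifier, and it reports no path followed from it at a DFT level.

Begin with the drawn structures. In the reactant C8 is bonded to O6, and O6 is bonded to N7, which carries a methyl group and a hydrogen. In the product C8 is bonded to N7, and O6 sits on N7 alone with a formal negative charge. Which bonds change? N7-C8 forms and C8-O6 breaks. The reacting atoms form a ring of three atoms at the transition state.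

What would you expect from the structures alone? The forecaster reasoned that a carbon bonding to two neighbouring atoms with lone pairs at once should be costly. It reasoned that the lone pair on N7 could attack the empty antibonding orbital of the double bond at C8, which should ease the cost. The forecaster thought that the small ring, the lost conjugation of O6 and the charge-separated product would keep the barrier high. For the geometry, the forecaster argued that the triangle with its kept edge should limit the other two sides, so that both partial bonds should stay rather short. It expected the breaking bond to be stretched considerably and the forming bond to be closer to its final length.

Now the numbers. How high is the climb? The calculation gives a barrier above the reactant that comes to 46.0 kcal/mol. On this energy, the blind forecast of 47.0 kcal/mol for the barrier came out 1.0 kcal/mol too high, which counts as a hit. The product side stands at a reaction energy of 24.1 kcal/mol. For the way back you find a reverse barrier of 21.9 kcal/mol above the product.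

And the triangle itself? The optimised saddle point has 1.59 Å for N7-C8 and 1.62 Å for C8-O6 at the transition state. The forecast of 1.70 Å for N7-C8 came out 0.11 Å too long, which counts as a hit. As for the breaking bond, the forecast of 1.85 Å for C8-O6 came out 0.23 Å too long.

The answer: a barrier of 46.0 kcal/mol above the reactant at B3LYP-D3/TZVP; a reaction energy of 24.1 kcal/mol at B3LYP-D3/TZVP.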